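Bonds to account for in `CC(=O)[N-:8]/[N+:7](C)=[N:3]/C.C[Se][CH:6]=[CH2:1]>>C[Se][C@@H:6]1[N:3](C)[N:7](C)[N:8](C(C)=O)[CH2:1]1`: N3-C6 and N8-C1 are the two that form. The step drawn here, read from left to right, is a 1,3-dipolar cycloaddition of an azimine to an alkene.

Left side, first molecule: the azimine `C/[N:3]=[N+:7](\C)[N-:8]C(C)=O`, an open chain of three nitrogens. N8 is the chain end with the formal negative charge and an acetyl group. N7, the middle atom, has the formal positive charge and a methyl group. N3, the other chain end, has a methyl group of its own and a double bond to N7.

Left side, second molecule: the alkene `[CH2:1]=[CH:6][Se]C`. Its double bond is C6-C1, where C6 has the methylseleno group and one hydrogen, and C1 is a methylene end.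

Right side: a single neutral molecule, `C[Se][C@H:6]1[CH2:1][N:8](C(C)=O)[N:7](C)[N:3]1C`, a saturated five-membered ring of three nitrogens and two carbons. No bond breaks in the drawing. N3-N7 drops to a single bond, and C6-C1 drops to a single bond. The formal charges on N8 and N7 are gone on this side. C6 is now a stereocentre, drawn as one configuration. The transition state of this step has the exo shape, with methylseleno as the reference group.

In this class two molecules become one; geometries, harmonic frequencies and energies are all computed at B3LYP-D3(BJ)/def2-SVP in the gas phase; each reaction energy is the difference between the separate, relaxed molecules of the two sides: what the product side has, less what the reactant side has. The correction of this step is +4.6 kcal/mol: its reaction energy is -49.2 kcal/mol in electronic energy and -44.6 kcal/mol with zero-point energy. Every vibration keeps some energy even at absolute zero, its zero-point energy; one molecule made from two has more vibrations than the two had together. Over 22,029 computed steps of every class in which two molecules become one (up to 28 non-hydrogen atoms), +4.5 kcal/mol is the median correction, and from +3.4 kcal/mol to +5.6 kcal/mol lie four in five; without a class to go by, the estimate is the electronic reaction energy plus 4.5 kcal/mol, give or take 1.1 kcal/mol. That count is mostly of cycloadditions, though, and a whole class of any kind can lie outside its margin. Within the class, over 232 counted steps, the correction has its median at +4.6 kcal/mol; +4.2 kcal/mol to +5.1 kcal/mol holds four of five; the step told here stands inside that range. The class's rule gives a further step's reaction energy with zero-point energy as its electronic reaction energy plus 4.6 kcal/mol, give or take 0.5 kcal/mol, that range's farthest reach from its median; the two margins come from how far the corrections scatter; the error of the level itself is in neither. For this step the coarser estimate is -44.7 kcal/mol, the computed value -44.6 kcal/mol: 0.1 kcal/mol away, inside the coarser rule's margin of 1.1 kcal/mol. The class's rule on this step: -49.2 kcal/mol plus 4.6 kcal/mol gives -44.6 kcal/mol, which is the computed value to the tenth; of the two the class's rule lands nearer.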